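In the reaction as drawn, `c1ccc(C[S@@:5]([CH2:9][CH:2]=[CH2:3])=[O:1])cc1>>c1ccc(C[S:5][O:1][CH2:3][CH:2]=[CH2:9])cc1`, the sulfur S5 carries three groups: a benzyl group, the oxygen O1 and an allyl chain attached through its methylene carbon C9. The step drawn here, read from left to right, is a [2,3]-sigmatropic rearrangement of an allylic sulfoxide or selenoxide (the Mislow-Evans type). The reactant, `[CH2:3]=[CH:2][CH2:9][S@@:5](=[O:1])Cc1ccccc1`, is a sulfoxide with a defined configuration drawn at S5, and its sulfur-oxygen link is drawn as a double bond. Along the allyl chain, C9 is joined to the methine carbon C2, and C2 is joined by a double bond to the terminal methylene carbon C3. These three carbons carry hydrogen as their only substituent. The benzyl group stays on S5 on both sides of the arrow, with its phenyl ring unsubstituted; its methylene carbon stands next to the reacting sulfur and is itself outside the set of reacting atoms. Between reactant and product one bond forms, one breaks, and three others change order. C3-O1 forms, joining the terminal carbon of the allyl chain to the oxygen. C9-S5 breaks, which detaches the chain from sulfur. C2-C9 rises to a double bond. C3-C2 drops to a single bond. S5-O1 drops to a single bond. The product, `[CH2:9]=[CH:2][CH2:3][O:1][S:5]Cc1ccccc1`, is a sulfenate ester: S5 now bears the benzyl group and O1 by single bonds, O1 bears C3, and C9 is the terminal methylene carbon of a new alkene. At the saddle point, the reacting atoms S5, O1, C3, C2 and C9 form a ring of five atoms. Gas phase, electronic energies, barriers from the reactant at its lowest located minimum; the geometries come from B3LYP-D3(BJ)/def2-SVP. +6.2 kcal/mol: by so much this step's barrier moves from B3LYP-D3(BJ)/def2-SVP, 15.0 kcal/mol, to B3LYP-D3(BJ)/def2-TZVP, 21.2 kcal/mol. For that change the class's median is +5.6 kcal/mol over 63 steps computed alike; eight of ten lie between +2.4 kcal/mol and +6.9 kcal/mol; this step lies inside that span. What to allow for on a next step of this class computed alike: 3.2 kcal/mol around the barrier at B3LYP-D3(BJ)/def2-SVP with the class's median added, as in eight of ten or more of these steps. On this step itself 15.0 kcal/mol with the median added gives 20.6 kcal/mol, 0.6 kcal/mol from the 21.2 kcal/mol at B3LYP-D3(BJ)/def2-TZVP: within that allowance; taken as it is, the barrier at B3LYP-D3(BJ)/def2-SVP misses that at B3LYP-D3(BJ)/def2-TZVP by 6.2 kcal/mol; this step is one of the 63 steps counted.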